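The ethyl member: `Br/[CH:3]=[CH:9]/[CH:7]=[CH2:6].CC/[CH:5]=[CH:8]/C=O>>CC[C@@H:5]1[CH2:6][CH:7]=[CH:9][C@H:3](Br)[C@H:8]1C=O`. The methoxy member: `Br/[CH:3]=[CH:9]/[CH:7]=[CH2:6].CO/[CH:5]=[CH:8]/C=O>>CO[C@H:5]1[CH2:6][CH:7]=[CH:9][C@@H:3](Br)[C@@H:8]1C=O`. As drawn, from left to right, either reaction is a Diels-Alder reaction.

One group separates the ethyl member from the methoxy member: the group on C5 of the aldehyde partner, which is an ethyl group in one and a methoxy group, bound through its oxygen, in the other. Everything else in the two drawings is the same. The diene in both is a bromobutadiene, its four carbons running C3, C9, C7, C6, with the bromine on C3 and a bare methylene end at C6. The dienophile is an unsaturated aldehyde, with its double bond between C5 and C8 and the formyl group on C8. Two bonds form, C6-C5 and C3-C8, and no bond breaks outright. C5-C8, C9-C3 and C6-C7 each drop to a single bond, and C7-C9 rises to a double bond. The changed group therefore sits directly on C5, an atom that gains a bond. Each product is a cyclohexene, a ring of six carbons running C5, C6, C7, C9, C3, C8, so the carbons holding the bromine, the formyl group and the changed group stand side by side, each a stereocentre as drawn.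

All barriers here come from one level, B3LYP-D3(BJ)/def2-SVP, in the gas phase; gaps of 1.0 kcal/mol or less are left uncalled; both members' barriers are counted from the separated molecules; both kinds of energy are asked on one set of geometries, optimised at B3LYP-D3(BJ)/def2-SVP, with the harmonic frequencies from there; for the free energies every molecule counts as an ideal gas at 1 atm and 298.15 K; from two separated molecules a barrier in free energy also counts the free motion that is lost when the two move as one at the saddle point, which the electronic energy leaves out. The members are compared by their exo transition states, and the endo ones are left out.

In electronic energy one finds a barrier of 11.6 kcal/mol for the ethyl member and of 17.2 kcal/mol for the methoxy member; between the two lies a gap of 5.6 kcal/mol, the ethyl member being the lower.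

For the ethyl member the barrier in free energy is 27.0 kcal/mol, for the methoxy member it is 32.1 kcal/mol, a gap of 5.1 kcal/mol with the ethyl member as the lower.

Going from electronic energy to free energy, the barrier of the ethyl member moves by +15.4 kcal/mol, that of the methoxy member by +14.9 kcal/mol; taken as the methoxy member's barrier less the ethyl member's, the gap is +5.6 kcal/mol in electronic energy and +5.1 kcal/mol in free energy, a move of 0.5 kcal/mol.

Among 3,505 counted pairs that 3,749 reactions of the class form, by size, the median move is 15.0 kcal/mol for a barrier and 0.3 kcal/mol for a gap, and eight gaps of ten move by 0.7 kcal/mol or less; the order that is called in electronic energy, in 2,051 pairs, stands in free energy in 1,832, is turned round in 1 and is too close to call in 218; this pair is among those counted.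

For a further pair of this class, what the gap is in electronic energy serves as the estimate in free energy, and 0.7 kcal/mol is what eight of ten keep within; the barriers themselves move at least twice as far: 15.0 kcal/mol in the median against 0.3 kcal/mol; these numbers are on the change of the kind of energy alone, not on how true the harmonic treatment is.

Here the gap moves by 0.5 kcal/mol and so lies within the 0.7 kcal/mol that eight of ten keep; the ethyl member has the lower barrier in electronic energy and in free energy alike: the order holds.

How often such an estimate holds was counted on some computed cases of the class; for further cases it may hold less often.

Outside that comparison, on the same geometries, the more reliable ωB97M-V/def2-TZVP gives electronic barriers of 18.7 kcal/mol for the ethyl member and 24.2 kcal/mol for the methoxy member.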